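`FC(F)[C@@:4]12O[C@@H:9]([CH:6]=[CH:2]1)[C:5](C(F)(F)F)=[C:8]2C(F)(F)F>>FC(F)[c:4]1o[cH:9][c:5](C(F)(F)F)[c:8]1C(F)(F)F.[CH:2]#[CH:6]`

`N#Cc1cccc([C@:4]23O[C@H:9]([CH:6]=[CH:2]2)[C:5](C(F)(F)F)=[C:8]3C(F)(F)F)c1>>N#Cc1cccc(-[c:4]2o[cH:9][c:5](C(F)(F)F)[c:8]2C(F)(F)F)c1.[CH:2]#[CH:6]`

Each of the two reactions drawn here, read from left to right, is a retro-Diels-Alder loss of an alkyne from a 7-oxanorbornadiene to a furan.

The single change between the two structures is the group on C4. The difluoromethyl member carries a difluoromethyl group there; the 3-cyanophenyl member carries a benzene ring bonded to C4 through one ring carbon, with a cyano group meta to that carbon. Everything else in the drawing is shared. Each starting molecule is a six-membered carbon ring bridged across by an oxygen atom. The oxygen links the bridgehead carbons C4 and C9. Two carbon bridges run between these bridgeheads: C2 and C6, joined by a double bond, and C8 and C5, also joined by a double bond. C8 and C5 each carry a trifluoromethyl group, and C9 carries a hydrogen.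

In both members, C4-C2 and C9-C6 break, and no new bond forms between atoms that were apart. The changed group therefore sits directly on an atom that loses a bond. C8-C5 drops to a single bond, while C4-C8 and C5-C9 each rise to a double bond. C2 and C6 leave as acetylene, their double bond now a triple bond. The ring of C4, C8, C5, C9 and the oxygen remains as a furan, bearing the changed group on C4, trifluoromethyl groups on C8 and C5, and a hydrogen on C9.

At 1.0 kcal/mol or less a gap counts as too close to call; no structure is optimised anew in the solvent model: the geometries are the gas-phase ones; every barrier below is an electronic energy at B3LYP-D3(BJ)/def2-SVP; the zero of both barriers is the reactant at its lowest located minimum.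

In the gas phase the calculation gives 37.0 kcal/mol for the difluoromethyl member and 34.3 kcal/mol for the 3-cyanophenyl member, a gap of 2.7 kcal/mol with the 3-cyanophenyl member as the lower.

In a conductor-like polarizable continuum model of acetonitrile the barrier is 36.8 kcal/mol for the difluoromethyl member and 34.4 kcal/mol for the 3-cyanophenyl member; between the two lies a gap of 2.4 kcal/mol, the 3-cyanophenyl member being the lower.

Going from the gas phase to the conductor-like model of acetonitrile, the barrier of the difluoromethyl member moves by -0.2 kcal/mol, that of the 3-cyanophenyl member by +0.1 kcal/mol; taken as the 3-cyanophenyl member's barrier less the difluoromethyl member's, the gap is -2.7 kcal/mol in the gas phase and -2.4 kcal/mol in the conductor-like model of acetonitrile, a move of 0.3 kcal/mol.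

Taking the counted pairs of the class together, 202 pairs of 157 reactions, a single barrier moves by a median of 0.2 kcal/mol, the gap of a pair by a median of 0.3 kcal/mol, signs left aside; eight of ten gaps stay within 0.5 kcal/mol; of the 95 pairs whose gap is called in the gas phase, the order in the conductor-like model of acetonitrile is the same in 90, the reverse in none and too close to call in 5; the count takes in this pair too.

When a further pair of the class is taken up, the estimate of the gap in the conductor-like model of acetonitrile is the gap in the gas phase, to within 0.5 kcal/mol in eight cases of ten; a barrier's own median move, 0.2 kcal/mol, does not exceed a gap's 0.3 kcal/mol; how true the continuum model is lies outside these numbers.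

Worked on this pair: a move of 0.3 kcal/mol, within the allowance of 0.5 kcal/mol; the pair's order holds: the 3-cyanophenyl member has the lower barrier in the gas phase and in the conductor-like model of acetonitrile.

How often such an estimate holds was counted on some computed cases of the class; for further cases it may hold less often.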